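`C[Si-:8](C)[S@@H+:9]C1(c2ccc(Cl)cc2)CC1`

Si8-H9 forms and S9-H9 breaks in `C[Si-:8](C)[S@@H+:9]C1(c2ccc(Cl)cc2)CC1>>C[SiH:8](C)[S:9]C1(c2ccc(Cl)cc2)CC1`. The step drawn here, read from left to right, is a shift of a hydrogen from sulfur to silicon in the Lewis adduct of a silylene with a single thiol molecule, the second half of the insertion into the S-H bond, computed in the gas phase. Si8 carries two methyl groups and is joined to S9, and S9 also holds H9 and one further carbon. That carbon belongs to a three-membered ring and bears a para-chlorophenyl group. The drawing puts a formal minus on Si8 and a formal plus on S9, and the product carries neither charge. Si8 and S9 are bonded on both sides of the arrow, and H9 is the one atom that changes partners.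

How far has H9 travelled when the energy peaks? Have its two bonds come the same distance? And which of the two heavy atoms gives up electrons on the way?

Charges are IAO charges and bond orders are Wiberg bond orders in the IAO basis, at B3LYP-D3(BJ)/def2-SVP. The optimised saddle point has 1.67 Å for Si8-H9 and 1.64 Å for S9-H9 at the transition state. The two ends of the path supply the yardstick, with S9-H9 at 1.35 Å at the reactant end of the path and Si8-H9 at 1.49 Å at the product end of the path. Bond order gives the measure of progress. Si8-H9 has made 59% of its change in bond order at the transition state, and S9-H9 has made 58% of its change in bond order. Si8-H9 and S9-H9 are about equally far along at the transition state. This is a central transition state, and the path runs in one stage.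

Now the electrons. The calculation has Si8 with a charge of 0.27 e at the reactant end of the path and Si8 with a charge of 0.55 e at the transition state. The neighbouring atom shows S9 with a charge of 0.18 e at the reactant end of the path and S9 with a charge of -0.09 e at the transition state.

How high is the climb? Energies are given in enthalpy at ωB97M-V/def2-TZVP//B3LYP-D3(BJ)/def2-SVP in the gas phase and a barrier is counted from the minimum at the reactant end of the path, unless something else is named. Across the methods tried, the barrier in enthalpy above the minimum at the reactant end of the path in the gas phase, always with the saddle point and the minima on both sides as optimised at B3LYP-D3(BJ)/def2-SVP, comes to 5.9 kcal/mol at B3LYP-D3(BJ)/def2-SVP, 5.9 kcal/mol at PBE0-D3(BJ)/def2-TZVP, 7.8 kcal/mol at ωB97X-D/6-311+G(d,p), 7.8 kcal/mol at ωB97X-D/def2-SVP and 10.2 kcal/mol at ωB97M-V/def2-TZVP. And with a continuum solvent around the molecule? At B3LYP-D3(BJ)/def2-SVP, in electronic energy, the SMD (solvation model based on density) continuum model of acetonitrile in place of the gas phase raises the barrier, counted from the reactant at its lowest located minimum, by 2.9 kcal/mol.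

Where does the step end? The path closes with a -57.6 kcal/mol reaction energy at ωB97M-V/def2-TZVP//B3LYP-D3(BJ)/def2-SVP in the gas phase, in enthalpy, between the minima at the two ends of the path.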